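`[CH:7]#[N+:2][NH-:1].CC(=O)N(C)[C:5](C)=[CH2:4]`

The ring of reacting atoms at the saddle point has five members, C7, N2, N1, C4 and C5, and the reaction as drawn is `[CH:7]#[N+:2][NH-:1].CC(=O)N(C)[C:5](C)=[CH2:4]>>CC(=O)N(C)[C@:5]1(C)[CH:7]=[N:2][NH:1][CH2:4]1`. As drawn, from left to right, this step is a 1,3-dipolar cycloaddition of a nitrile imine to an alkene.

The three-atom partner is `[CH:7]#[N+:2][NH-:1]`. C7 is its carbon end: it carries one hydrogen, and a triple bond joins it to N2. N2 carries no hydrogen and has the formal positive charge. N1, at the other end of the chain, is joined to N2 by a single bond and carries one hydrogen and the formal negative charge. These two hydrogens are the only substituents on the chain.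

The alkene is `CC(=O)N(C)[C:5](C)=[CH2:4]`. Its double bond joins C4 and C5. C4 is a methylene end with two hydrogens. C5 carries a methyl group and an amide nitrogen, and that nitrogen in turn carries a second methyl group and an acetyl group. None of these groups has an atom among the five reacting atoms.

Each end of the three-atom chain meets one end of the double bond: C7 meets C5, and N1 meets C4. Two bonds form, C7-C5 and N1-C4. C7-N2 drops to a double bond, and C5-C4 drops to a single bond.

The product, `CC(=O)N(C)[C@:5]1(C)[CH:7]=[N:2][NH:1][CH2:4]1`, is neutral as drawn and holds a new ring closed by the two new bonds. C7 and N2 now share a double bond inside that ring, and C5 now bears four groups and no hydrogen.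

Both barriers count from the separated molecules, at B3LYP-D3(BJ)/def2-SVP in the gas phase, with geometries and harmonic frequencies of that level; in this class two molecules meet at the saddle point. Zero-point energy is what a molecule's vibrations keep at absolute zero; a barrier takes in its change from starting point to saddle point. A correction of +1.7 kcal/mol leads from 9.5 kcal/mol in electronic energy to 11.2 kcal/mol with zero-point energy. Four in five of 176 counted reactions of the class show a correction from +0.8 kcal/mol to +1.6 kcal/mol, median +1.4 kcal/mol. Among these reactions a correction of +1.4 kcal/mol brought the electronic barrier to the one with zero-point energy, within a margin of 0.6 kcal/mol, in at least four cases in five. For this reaction the sum is 10.9 kcal/mol, the computed barrier 11.2 kcal/mol: a gap of 0.3 kcal/mol, inside the margin.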